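Take your seat and look at what stays the same in both reactions. A five-membered ring of four nitrogens and one carbon opens and sends out a molecule of dinitrogen. Here it is for the 3-nitrophenyl member: `O=[N+]([O-])c1cccc(-[n:3]2[n:4][cH:6][n:8][n:5]2)c1>>O=[N+]([O-])c1cccc([N-:3][N+:4]#[CH:6])c1.[N:8]#[N:5]`. Read the labels with care. C6-N8 breaks, N3-N5 breaks, N5 and N8 leave as the new molecule, and the chain of N3, N4 and C6 remains. The same two bonds break in the difluoromethyl member: `FC(F)[n:3]1[n:4][cH:6][n:8][n:5]1>>FC(F)[N-:3][N+:4]#[CH:6].[N:8]#[N:5]`.

What is changed? The group on N3: a 3-nitrophenyl group in one reaction, a difluoromethyl group in the other. Where does it sit relative to the reacting atoms? Right on one of them. N3 is an end of the breaking bond N3-N5, and C6 and N8 carry no bond to N3. Two questions lie open. Does swapping the group alter the barrier, and by how much? And does it alter how far each bond has travelled at the transition state?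

Start with the height of the step. Here the level is ωB97M-V/def2-TZVP//B3LYP-D3(BJ)/def2-SVP in the gas phase, energies are told in electronic energy and a barrier is measured from the reactant at its lowest located minimum, save where something else is named. In the calculation, going from the difluoromethyl member to the 3-nitrophenyl member raises the barrier in electronic energy above the reactant at its lowest located minimum at ωB97M-V/def2-TZVP//B3LYP-D3(BJ)/def2-SVP in the gas phase by 2.7 kcal/mol, from 43.4 kcal/mol to 46.1 kcal/mol.

Now go to the transition state of each member, and you will want bond orders. By bond order is meant the Wiberg bond order in the IAO basis, at B3LYP-D3(BJ)/def2-SVP. Begin with N3-N5, the bond on the atom that carries the group: how far has it come in each member? Then C6-N8, whose atoms carry no bond to N3: how far has that one come? And how evenly do the two change? For this pair, the two members are about the same in the mean share of their change in bond order that the two breaking bonds have made, the share of its change in bond order that C6-N8 has made, the share of its change in bond order that N3-N5 has made and the synchronicity, all at the transition state.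

Where on the path do the two saddle points stand? The transition state is late in both members.

And where does the step end, once the ring has opened and the dinitrogen has gone? The reaction energy in electronic energy between the separate, relaxed molecules of the two sides at ωB97M-V/def2-TZVP//B3LYP-D3(BJ)/def2-SVP in the gas phase for the 3-nitrophenyl member, 19.9 kcal/mol, is higher than that for the difluoromethyl member, 16.3 kcal/mol.

If you stay with the method that built the geometries, what do the barriers look like? The barrier in electronic energy above the reactant at its lowest located minimum at B3LYP-D3(BJ)/def2-SVP in the gas phase for the difluoromethyl member, 37.8 kcal/mol, and that for the 3-nitrophenyl member, 38.6 kcal/mol, are about the same.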